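Which bonds have to change in `CS[C:4](=[S:5])[O:8][c:9]1ccc(Cl)cc1>>CS[C:4]([S:5][c:9]1ccc(Cl)cc1)=[O:8]`? C9-S5 forms and C9-O8 breaks, so the ring carbon C9 trades oxygen for sulfur. In the same step, O8-C4 rises to a double bond and C4-S5 drops to a single bond. As drawn, from left to right, this step is a 1,3 shift of an aryl group from oxygen to sulfur in O-aryl thiono compounds.

What, then, is "the barrier" of this one saddle point? How high does it stand, counted from where, and in which kind of energy? Does the figure move when the kind of energy, the level or the surroundings change?

Before any figure can answer, its terms have to be fixed: unless the sentence names something else, read every energy as electronic energy at ωB97M-V/def2-TZVP on geometries from B3LYP-D3(BJ)/def2-SVP in the gas phase and every barrier as measured from the reactant at its lowest located minimum. On those terms the calculation finds a barrier of 41.8 kcal/mol above the reactant at its lowest located minimum, in electronic energy at ωB97M-V/def2-TZVP//B3LYP-D3(BJ)/def2-SVP in the gas phase.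

What happens once the vibrations enter? With zero-point energy, the step shows a barrier of 40.2 kcal/mol above the reactant at its lowest located minimum, in electronic energy with zero-point energy at ωB97M-V/def2-TZVP//B3LYP-D3(BJ)/def2-SVP in the gas phase. The next kind of energy brings a barrier of 40.1 kcal/mol above the reactant at its lowest located minimum, in enthalpy at ωB97M-V/def2-TZVP//B3LYP-D3(BJ)/def2-SVP in the gas phase.

The free energy of activation is the free energy of the saddle point minus that of the reactant, both taken at one chosen standard state. With the harmonic treatment, the step has a barrier of 41.5 kcal/mol above the reactant at its lowest located minimum, in free energy (harmonic, 1 atm) at ωB97M-V/def2-TZVP//B3LYP-D3(BJ)/def2-SVP in the gas phase. For the other standard state, the calculation has a barrier of 41.5 kcal/mol above the reactant at its lowest located minimum, in free energy (harmonic, 1 M) at ωB97M-V/def2-TZVP//B3LYP-D3(BJ)/def2-SVP in the gas phase. At B3LYP-D3(BJ)/def2-SVP in the gas phase, free energy (harmonic, 1 atm) in place of electronic energy moves the barrier, counted from the reactant at its lowest located minimum, by 0.3 kcal/mol: the two values count as about the same.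

And the treatment of the low modes? It brings a barrier of 40.7 kcal/mol above the reactant at its lowest located minimum, in free energy (low modes after Grimme, 1 atm) at ωB97M-V/def2-TZVP//B3LYP-D3(BJ)/def2-SVP in the gas phase. Its counterpart at the other standard state is a barrier of 40.7 kcal/mol above the reactant at its lowest located minimum, in free energy (low modes after Grimme, 1 M) at ωB97M-V/def2-TZVP//B3LYP-D3(BJ)/def2-SVP in the gas phase. Again at the level of the geometries, at B3LYP-D3(BJ)/def2-SVP in the gas phase, free energy (low modes after Grimme, 1 M) in place of electronic energy lowers the barrier, counted from the reactant at its lowest located minimum, by 1.1 kcal/mol.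

Does the figure depend on the level chosen for the energy? Keeping the structures of the saddle point and of the minima on both sides as B3LYP-D3(BJ)/def2-SVP gave them, the barrier in electronic energy above the reactant at its lowest located minimum in the gas phase is 40.5 kcal/mol at B3LYP-D3(BJ)/def2-SVP, 39.8 kcal/mol at B3LYP/6-31G(d), 39.5 kcal/mol at B3LYP-D3(BJ)/6-31G(d) and 41.8 kcal/mol at ωB97M-V/def2-TZVP. Pair by pair, set against B3LYP-D3(BJ)/def2-SVP, B3LYP/6-31G(d)//B3LYP-D3(BJ)/def2-SVP moves the barrier, counted from the reactant at its lowest located minimum, by 0.7 kcal/mol: the two values count as about the same; both barriers are in electronic energy in the gas phase. Likewise, set against B3LYP-D3(BJ)/def2-SVP, B3LYP-D3(BJ)/6-31G(d)//B3LYP-D3(BJ)/def2-SVP moves the barrier, counted from the reactant at its lowest located minimum, by 1.0 kcal/mol: the two values count as about the same; both barriers are in electronic energy in the gas phase.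

Two solvents remain to be asked about, each in two continuum models. For the first, at B3LYP-D3(BJ)/def2-SVP, in electronic energy, a conductor-like polarizable continuum model of acetonitrile in place of the gas phase moves the barrier, counted from the reactant at its lowest located minimum, by 0.9 kcal/mol: the two values count as about the same, and at B3LYP-D3(BJ)/def2-SVP, in electronic energy, the SMD (solvation model based on density) continuum model of acetonitrile in place of the gas phase moves the barrier, counted from the reactant at its lowest located minimum, by 1.0 kcal/mol: the two values count as about the same. For the second, at B3LYP-D3(BJ)/def2-SVP, in electronic energy, a conductor-like polarizable continuum model of toluene in place of the gas phase moves the barrier, counted from the reactant at its lowest located minimum, by 0.4 kcal/mol: the two values count as about the same, and at B3LYP-D3(BJ)/def2-SVP, in electronic energy, the SMD (solvation model based on density) continuum model of toluene in place of the gas phase moves the barrier, counted from the reactant at its lowest located minimum, by 0.5 kcal/mol: the two values count as about the same.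

Where does the step lead? The path ends with a reaction energy of -15.0 kcal/mol between the minima at the two ends of the path, in electronic energy at ωB97M-V/def2-TZVP//B3LYP-D3(BJ)/def2-SVP in the gas phase. It also shows a reaction energy of -13.7 kcal/mol between the minima at the two ends of the path, in electronic energy at B3LYP-D3(BJ)/def2-SVP in the gas phase.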